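`C=[C:8](N)[N:4](N)[C:7](=O)[OH:9]`

Let us put the bonds on the board. C8-O9 forms, N4-C8 breaks and C7-O9 breaks. The bond N4-C7 gains double-bond character. Here is the whole step with its labels: `C=[C:8](N)[N:4](N)[C:7](=O)[OH:9]>>C=[C:8](N)[OH:9].N[N:4]=[C:7]=O`.

Now we read the reactant, `C=[C:8](N)[N:4](N)[C:7](=O)[OH:9]`. N4 carries three things: an amino group, the carboxyl carbon C7, and the vinylic carbon C8, which bears an amino group of its own and a terminal methylene. O9 is the hydroxyl oxygen on C7. The hydroxyl group leaves C7 and arrives at C8, while N4 lets go of C8 and keeps C7. That gives us two fragments, `C=[C:8](N)[OH:9]` and `N[N:4]=[C:7]=O`. At the saddle point the reacting atoms N4, C7, O9 and C8 form a ring of four atoms.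

The saddle point and the minima on both sides of it are optimised at B3LYP-D3(BJ)/def2-SVP in the gas phase. The further levels are single points on those structures. Before any energy goes on the board we fix the convention: what follows is electronic energy at B3LYP-D3(BJ)/def2-SVP in the gas phase wherever nothing else is named, with each barrier counted from the minimum at the reactant end of the path.

What do we want to know? How high is the barrier for this exchange of partners across the four reacting atoms? How far does that number differ when the level changes? What does the dispersion term contribute by itself?

We begin with the dispersion term, keeping the basis set as it is: at B3LYP-D3(BJ)/def2-SVP, in electronic energy, the D3(BJ) dispersion term moves the barrier, counted from the minimum at the reactant end of the path, by 0.1 kcal/mol, which counts as about the same.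

Next we change to another level with another basis set: in electronic energy in the gas phase, the change from B3LYP-D3(BJ)/def2-SVP to M06-2X/def2-TZVP//B3LYP-D3(BJ)/def2-SVP raises the barrier, counted from the minimum at the reactant end of the path, by 2.8 kcal/mol.

For the last level on our list, in electronic energy in the gas phase, the change from B3LYP-D3(BJ)/def2-SVP to ωB97M-V/def2-TZVP//B3LYP-D3(BJ)/def2-SVP moves the barrier, counted from the minimum at the reactant end of the path, by 0.8 kcal/mol, which counts as about the same.

With the shifts written down, we can put the barriers themselves beside the drawing, in the same order of levels: keeping the structures of the saddle point and of the minima on both sides as B3LYP-D3(BJ)/def2-SVP gave them, the barrier in electronic energy above the minimum at the reactant end of the path in the gas phase is 80.2 kcal/mol at B3LYP-D3(BJ)/def2-SVP, 80.1 kcal/mol at B3LYP/def2-SVP, 83.0 kcal/mol at M06-2X/def2-TZVP and 81.1 kcal/mol at ωB97M-V/def2-TZVP.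

The reaction energies get a corner of the board to themselves. How do the two fragments stand against the reactant? At the geometry's own level we find a 25.6 kcal/mol reaction energy in electronic energy between the minima at the two ends of the path at B3LYP-D3(BJ)/def2-SVP in the gas phase. With the dispersion term left out the calculation has a 25.0 kcal/mol reaction energy in electronic energy between the minima at the two ends of the path at B3LYP/def2-SVP//B3LYP-D3(BJ)/def2-SVP in the gas phase. Then comes a 26.2 kcal/mol reaction energy in electronic energy between the minima at the two ends of the path at M06-2X/def2-TZVP//B3LYP-D3(BJ)/def2-SVP in the gas phase. The final entry on the board is a 26.6 kcal/mol reaction energy in electronic energy between the minima at the two ends of the path at ωB97M-V/def2-TZVP//B3LYP-D3(BJ)/def2-SVP in the gas phase.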